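Look first at the groups on the reacting atoms of `[CH2:1]=[CH:2]/[CH:3]=[CH:8]/OC(C)=O` and `[O:6]=[CH:9]CF`. In the first molecule, C8 carries the ester oxygen and stands at one end of the chain C8, C3, C2, C1, while C1 at the other end is a bare methylene. In the second, the aldehyde carbon C9 bears a fluoromethyl group, and O6 is its carbonyl oxygen. Here is the step as drawn: `CC(=O)O/[CH:8]=[CH:3]/[CH:2]=[CH2:1].FC[CH:9]=[O:6]>>CC(=O)O[C@@H:8]1[CH:3]=[CH:2][CH2:1][C@H:9](CF)[O:6]1`.

As drawn, from left to right, this step is a hetero-Diels-Alder reaction of a diene with a heterodienophile.

What has to change? C1-C9 forms and C8-O6 forms. C2-C3 rises to a double bond. C1-C2 drops to a single bond, C3-C8 drops to a single bond and C9-O6 drops to a single bond. The product holds a six-membered ring.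

What would you estimate from this alone? The forecaster reasoned that a carbonyl partner without acid would react sluggishly, because its carbon-oxygen double bond was strong and its orbital match with a diene only fair. It thought that the fluorine and the ester group would narrow the orbital gap somewhat. It expected a barrier below that of an unactivated aldehyde. The forecaster argued that the step would trade a carbon-carbon pi bond and a carbon-oxygen pi bond for two new single bonds. It expected a downhill reaction, though less so than an all-carbon cycloaddition. The lost conjugation between the ester oxygen and the diene should cost some energy.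

So how high is the barrier? To answer that, fix the convention: here the level is ωB97M-V/def2-TZVP//B3LYP-D3(BJ)/def2-SVP in the gas phase, energies are told in electronic energy and a barrier is measured from the separated molecules, save where something else is named. The calculation arrives at a 17.3 kcal/mol barrier above the separated molecules, in electronic energy at ωB97M-V/def2-TZVP//B3LYP-D3(BJ)/def2-SVP in the gas phase. The blind forecast of 22.0 kcal/mol for the barrier in electronic energy above the separated molecules at ωB97M-V/def2-TZVP//B3LYP-D3(BJ)/def2-SVP in the gas phase proved 4.7 kcal/mol too high.

Now change the kind of energy. Adding zero-point energy brings you to a 19.9 kcal/mol barrier above the separated molecules, in electronic energy with zero-point energy at ωB97M-V/def2-TZVP//B3LYP-D3(BJ)/def2-SVP in the gas phase. Enthalpy comes next, with an 18.7 kcal/mol barrier above the separated molecules, in enthalpy at ωB97M-V/def2-TZVP//B3LYP-D3(BJ)/def2-SVP in the gas phase. Free energy then shows a 33.5 kcal/mol barrier above the separated molecules, in free energy (harmonic, 1 atm) at ωB97M-V/def2-TZVP//B3LYP-D3(BJ)/def2-SVP in the gas phase.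

What about the soft vibrations? The treatment of low modes after Grimme gives each vibration an entropy between that of a harmonic oscillator and that of a free rotor, closer to the rotor the softer the vibration, while zero-point energy and enthalpy stay harmonic. With that treatment you reach a 34.0 kcal/mol barrier above the separated molecules, in free energy (low modes after Grimme, 1 atm) at ωB97M-V/def2-TZVP//B3LYP-D3(BJ)/def2-SVP in the gas phase. Changing the standard state, you meet a 31.6 kcal/mol barrier above the separated molecules, in free energy (harmonic, 1 M) at ωB97M-V/def2-TZVP//B3LYP-D3(BJ)/def2-SVP in the gas phase and a 32.1 kcal/mol barrier above the separated molecules, in free energy (low modes after Grimme, 1 M) at ωB97M-V/def2-TZVP//B3LYP-D3(BJ)/def2-SVP in the gas phase.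

Now keep the structures and swap the method: with the saddle point and the minima on both sides kept as optimised at B3LYP-D3(BJ)/def2-SVP, the barrier in electronic energy above the separated molecules in the gas phase comes to 11.9 kcal/mol at B3LYP-D3(BJ)/def2-SVP, 11.6 kcal/mol at B3LYP-D3(BJ)/6-31G(d), 16.3 kcal/mol at B3LYP-D3(BJ)/def2-TZVP, 13.8 kcal/mol at M06-2X/6-31G(d) and 17.3 kcal/mol at ωB97M-V/def2-TZVP. Take the shifts one at a time. From B3LYP-D3(BJ)/def2-SVP to B3LYP-D3(BJ)/6-31G(d)//B3LYP-D3(BJ)/def2-SVP the barrier, counted from the separated molecules, moves by 0.3 kcal/mol: the two values count as about the same; both barriers are in electronic energy in the gas phase. From B3LYP-D3(BJ)/def2-SVP to M06-2X/6-31G(d)//B3LYP-D3(BJ)/def2-SVP the barrier, counted from the separated molecules, rises by 1.9 kcal/mol; both barriers are in electronic energy in the gas phase. From B3LYP-D3(BJ)/def2-SVP to B3LYP-D3(BJ)/def2-TZVP//B3LYP-D3(BJ)/def2-SVP the barrier, counted from the separated molecules, rises by 4.4 kcal/mol; both barriers are in electronic energy in the gas phase.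

Where does the step lead? The calculation finds a reaction energy that comes to -33.0 kcal/mol between the minima at the two ends of the path, in electronic energy at ωB97M-V/def2-TZVP//B3LYP-D3(BJ)/def2-SVP in the gas phase. The smaller basis shows a reaction energy that comes to -30.5 kcal/mol between the minima at the two ends of the path, in electronic energy at B3LYP-D3(BJ)/def2-SVP in the gas phase. The separated species give a reaction energy that comes to -34.2 kcal/mol between the separate, relaxed molecules of the two sides, in electronic energy at ωB97M-V/def2-TZVP//B3LYP-D3(BJ)/def2-SVP in the gas phase. The blind forecast of -17.0 kcal/mol for the reaction energy in electronic energy between the separate, relaxed molecules of the two sides at ωB97M-V/def2-TZVP//B3LYP-D3(BJ)/def2-SVP in the gas phase proved 17.2 kcal/mol too high.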